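`CO[CH:4]=[CH2:9].Clc1ccc([C:7](=[O:3])[O:5][OH:8])cc1`

A methoxy group sits on C4 of the double bond between C4 and C9, and C9 is a methylene end. In the partner, O8 is the outer oxygen of a peroxy group: it carries H8 and is joined to O5. O5 is bound to C7, which also carries the carbonyl oxygen O3 and a para-chlorophenyl ring. The reaction as drawn is `CO[CH:4]=[CH2:9].Clc1ccc([C:7](=[O:3])[O:5][OH:8])cc1>>CO[C@H:4]1[CH2:9][O:8]1.Clc1ccc([C:7]([OH:3])=[O:5])cc1`. As drawn, from left to right, this step is an epoxidation of an alkene by a peracid (the Prilezhaev reaction). Read from the drawing, C9-O8 and C4-O8 form, O8-O5 and O8-H8 break, and H8-O3 forms. One product carries a three-membered ring with one oxygen in it, and the other is a carboxylic acid.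

From these structures one would expect the methoxy group to push electron density onto C9. The forecaster reasoned that C9 would be the nucleophilic end of the double bond. An electrophilic O8 should therefore reach C9 first and close onto C4 later. The forecaster expected no intermediate and no hidden second stage, since the proton transfer and the peroxide cleavage should run alongside the bond formation. The forecaster reasoned that an electron-rich alkene meeting an activated peracid should face a barrier below that of a simple alkyl alkene. The saddle should lie central on the path, since the proton relay would have progressed by the time the carbon-oxygen bonds begin to form.

In what follows, energies are given in electronic energy at B3LYP-D3(BJ)/def2-SVP in the gas phase and a barrier is counted from the complex of the two partners, unless something else is named. Likewise, the bond orders are of Wiberg's kind, in the IAO basis.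

Where does the transition state lie? The transition state is reached at 25% of the stretch of the path in which the bonds change. O8 is the atom to watch: at 25% of the stretch of the path in which the bonds change, the electronic energy at B3LYP-D3(BJ)/def2-SVP in the gas phase is 15.0 kcal/mol above the complex of the two partners, with C9-O8 at 2.05 Å (bond order 0.34), C4-O8 at 2.37 Å (0.14), H8-O3 at 1.67 Å (0.13), O8-H8 at 1.00 Å (0.74), O8-O5 at 1.81 Å (0.53). The climb to this saddle comes out as a 24.7 kcal/mol barrier at ωB97M-V/def2-TZVP//B3LYP-D3(BJ)/def2-SVP in the gas phase, in electronic energy, above the complex of the two partners. Beside it stands a 15.0 kcal/mol barrier at B3LYP-D3(BJ)/def2-SVP in the gas phase, in electronic energy, above the complex of the two partners. The blind forecast of 9.0 kcal/mol for the barrier in electronic energy above the complex of the two partners at B3LYP-D3(BJ)/def2-SVP in the gas phase was 6.0 kcal/mol too low. Turning to the saddle's position, the blind forecast that the transition state would be central does not hold: the several forming and breaking bonds have made 22% of their change in bond order at the transition state, on average: by that measure (under 40% early, over 60% late) it is early; where it lies on the way, in per cent of the stretch, is another measure.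

Do the bonds around O8 change together or one after the other? Along the path O8-O5 changes before C4-O8. Between C9 and C4, the blind forecast that C9-O8 would change before C4-O8 along the path holds: along the path C4-O8 lags behind C9-O8. C9-O8 is half changed at 32% of the stretch of the path in which the bonds change, and C4-O8 is half changed at 76% of that stretch. For H8, along the path H8-O3 and O8-H8 change together. As for the course of the energy, the blind forecast that the path would run in one stage does not hold: the path runs in two stages through a single transition state, with no minimum between them.

Next, the bonds to C4 and H8 are the ones to read: at 77% of the stretch of the path in which the bonds change, the electronic energy at B3LYP-D3(BJ)/def2-SVP in the gas phase is 11.6 kcal/mol below the complex of the two partners, with C9-O8 at 1.42 Å (bond order 0.94), C4-O8 at 1.92 Å (0.45), H8-O3 at 1.45 Å (0.31), O8-H8 at 1.13 Å (0.55), O8-O5 at 2.36 Å (0.03). The blind forecast that the proton relay would have progressed by the time the carbon-oxygen bonds begin to form does not hold: H8 is still nearer O8 than O3 when C9-O8 is almost fully formed. At 77% of that stretch the path is not yet at its end: the energy there lies 43.8 kcal/mol above the minimum at the product end of the path. Overall the calculation gives a -55.4 kcal/mol reaction energy at B3LYP-D3(BJ)/def2-SVP in the gas phase, in electronic energy, between the minima at the two ends of the path.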